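`[CuH:4]<-1<-2(<-[P](C)(c3c([P]2(C)C)cccc3)C)<-[CH:3](=[CH2:2]1)COCn1c(Cc2ccccc2)c(c([nH]c1=O)=O)C(C)C`

Our organic partner is a terminal alkene, held side-on on Cu4 through C2 and C3: `[CuH:4]<-1<-2(<-[P](C)(c3c([P]2(C)C)cccc3)C)<-[CH:3](=[CH2:2]1)COCn1c(Cc2ccccc2)c(c([nH]c1=O)=O)C(C)C>>[Cu:4]<-1(<-[P](C)(c2c([P]1(C)C)cccc2)C)[CH2:2][CH2:3]COCn1c(=O)[nH]c(c(c1Cc1ccccc1)C(C)C)=O`. The end carbon C2 carries only hydrogens, while C3 carries an ether chain that ends in a six-membered ring with two nitrogen atoms, two carbonyl groups, a benzyl group and an isopropyl group. At the start Cu4 carries bis(dimethylphosphino)benzene. Its two phosphorus atoms, the two benzene carbons between them and Cu4 make up a five-membered ring, and H4 is the hydride on the same copper. The step is an insertion of an alkene into a copper-hydrogen bond that leaves copper on the end carbon. As the drawing has it, C3-H4 forms, and Cu4-H4 and Cu4-C3 break.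

Now we ask what the drawing leaves open. Which way round does the alkene take the hydride? The drawing set the direction of addition, the calculation did not choose it, and the direction with Cu4 on C3 is not covered here. Does anything else in the molecule get a turn here? No other reactive group of the molecule was examined. Which spin state do we carry along the path? All three points were computed with paired spins, as a singlet. Both energies and geometries were computed with OrbMol v2, a neural network potential; it was trained to reproduce ωB97M-V/def2-TZVPD, and geometries and energies carry a correction from a small network, which learned at that level from related steps but from none that leave copper on the end carbon.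

Let us walk through the shape. How much of the transfer of H4 has happened by the saddle point? Before the step Cu4-H4 is 1.58 Å, at the saddle point 1.61 Å, and at the transition state C3-H4 stands at 1.64 Å. Does Cu4 let go of C3 on the way up? Before the step Cu4-C3 is 2.12 Å, at the saddle point 2.09 Å. What becomes of the alkene bond? C3-C2 is 1.37 Å before the step and 1.42 Å at the saddle. After the step, Cu4 holds C2 as an alkyl carbon, and C3 carries the former H4 and the ether chain. No bond lengths are given for the end, as too few were checked.

What does the step cost, and where does it end? Numbers mean gas-phase electronic energy, measured from the first minimum. We draw a climb of 9.9 kcal/mol to the saddle point on the board. The path was traced from one starting conformer. The end lies 17.6 kcal/mol below the start. The electronic energies contain no zero-point energy, while a hydrogen moves in this step. The earlier and later steps of the cycle were left out.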